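`CC(=O)N(C)[C:10]1=[CH:7][C:9](=[O:6])[C:5](=[O:1])[O:4]1>>CC(=O)N(C)[C:10]([CH:7]=[C:9]=[O:6])=[O:4].[C-:5]#[O+:1]`

`O=C[C:10]1=[CH:7][C:9](=O)[C:5](=[O:1])[O:4]1>>O=C[C:10]([CH:7]=[C:9]=O)=[O:4].[C-:5]#[O+:1]`

The pair shown is made of two reactions of a single class: each time, from left to right as drawn, a loss of carbon monoxide from a furan-2,3-dione to an alpha-oxoketene.

The single change between the two structures is the group on C10: the acetyl(methyl)amino member carries an acetyl(methyl)amino group there, joined through its nitrogen, and the formyl member carries a formyl group, joined through its carbon. On the left-hand side of each member stands one molecule, a five-membered ring of one oxygen and four carbons. On the right-hand side stand two molecules, the open-chain alpha-oxoketene and carbon monoxide. In both members, O4-C5 breaks and C5-C9 breaks. The right-hand side has no bond between atoms that were apart on the left-hand side. C5 and O1 make up the carbon monoxide, where C5-O1 rises to a triple bond. In the alpha-oxoketene, O4-C10 rises to a double bond, C7-C10 drops to a single bond, and C9-C7 rises to a double bond. On both sides the changed group sits directly on C10, an atom whose bonds change: on the left-hand side on the ring carbon bonded to O4 and C7, on the right-hand side on the carbonyl carbon of the alpha-oxoketene.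

The structures of reactants and products were optimised once, in the gas phase, and both media use them; what is compared throughout is the electronic reaction energy at B3LYP-D3(BJ)/def2-SVP; for both members the reaction energy is taken between the separate, relaxed molecules of the two sides, right-hand side less left-hand side; reaction energies are ranked with their signs, the more negative being the lower, and not ranked at 1.0 kcal/mol or less apart. The reaction energies in the gas phase are 15.4 kcal/mol (the acetyl(methyl)amino member) and 14.8 kcal/mol (the formyl member); with a difference of 0.6 kcal/mol no lower member is named. For the reaction energy in a conductor-like polarizable continuum model of toluene the calculation returns 16.9 kcal/mol for the acetyl(methyl)amino member and 15.6 kcal/mol for the formyl member: the formyl member is lower in reaction energy by 1.3 kcal/mol. The formyl member's reaction energy less the acetyl(methyl)amino member's equals the energy of an exchange on paper, in which the formyl member's reaction runs forwards and the acetyl(methyl)amino member's backwards. From the gas phase to the conductor-like model of toluene, +1.5 kcal/mol is the shift of the acetyl(methyl)amino member's reaction energy and +0.8 kcal/mol that of the formyl member's; with its sign, the difference is -0.6 kcal/mol before and -1.3 kcal/mol after the change, 0.7 kcal/mol apart. From 235 reactions of this class 341 pairs were formed and counted: one reaction energy shifts by 0.9 kcal/mol and a pair's difference by 0.2 kcal/mol (median sizes); in eight pairs out of ten the difference changes by 0.5 kcal/mol at most; of 196 pairs with a lower member in the gas phase, that member is still the lower in the conductor-like model of toluene in 190, the other one in none, and the call is too close in 6; this pair is one of the pairs counted for the class. If a further pair from the class is to be judged, take the difference as it stands in the gas phase and use that value in the conductor-like model of toluene: eight pairs out of ten stay within 0.5 kcal/mol; of the 196 ranked pairs the ranking survives in 190; single reaction energies are shifted at least twice as much, 0.9 kcal/mol against 0.2 kcal/mol in the median; the accuracy of the continuum model is not what these counts test. This pair: a change of 0.7 kcal/mol in the difference, outside the 0.5 kcal/mol that covers eight pairs in ten; no ranking can be given in the gas phase; in the conductor-like model of toluene the formyl member is the lower.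

How often such an estimate holds was counted on some computed cases of the class; for further cases it may hold less often.

B3LYP-D3(BJ)/def2-SVP puts the gas-phase reaction energies too high: on the same geometries ωB97M-V/def2-TZVP gives +8.3 kcal/mol for the acetyl(methyl)amino member and +7.8 kcal/mol for the formyl member.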